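How do I read this step from its structures, and what barrier goes with it?

Begin with what sits on the reacting atoms in `COC(=O)C[N-:5]/[N+:2](C)=[N:1]/C.C[CH:4]=[CH2:9]>>COC(=O)C[N:5]1[N:2](C)[N:1](C)[C@H:4](C)[CH2:9]1`: N5 carries a methylene group joined to a methyl ester group, N2 and N1 each carry a methyl group, C4 carries a methyl group, and C9 is a methylene end. The step drawn here, read from left to right, is a 1,3-dipolar cycloaddition of an azimine to an alkene. The azimine, `C/[N:1]=[N+:2](\C)[N-:5]CC(=O)OC`, is a chain of three nitrogens in the order N5, N2, N1, with the formal negative charge drawn on N5, the formal positive charge drawn on N2, and a double bond drawn between N2 and N1. The alkene, `[CH2:9]=[CH:4]C`, has its double bond between C4 and C9. Two bonds form: N1-C4 forms at one end of the chain and N5-C9 forms at the other. N1-N2 drops to a single bond, and C4-C9 drops to a single bond. The product, `COC(=O)C[N:5]1[CH2:9][C@@H:4](C)[N:1](C)[N:2]1C`, is a ring of five atoms, three nitrogens and two carbons, with no formal charge drawn on it, and C4 is drawn as a stereocentre.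

The structures are the gas-phase ones throughout, and a solvent model is laid on them in single-point calculations; the zero of every barrier is the separated molecules; the level is B3LYP-D3(BJ)/def2-SVP throughout, and the kind of energy is electronic. This step has a barrier of 21.6 kcal/mol in a conductor-like polarizable continuum model of acetonitrile and one of 21.0 kcal/mol in the SMD (solvation model based on density) continuum model of acetonitrile: the change of model shifts the barrier by -0.6 kcal/mol. In the class as counted, 224 steps, the shifts centre on a median of -0.7 kcal/mol, with eight of ten inside -1.2 kcal/mol to -0.3 kcal/mol; this step belongs to those counted and lies within that span. As for a further step of this class, take 0.7 kcal/mol off the value in the conductor-like model of acetonitrile, and the result estimates that step's barrier in the SMD model of acetonitrile; that estimate has a margin of 0.5 kcal/mol, the span's greatest distance from the median; such a margin leaves each model's own error aside; with 0.5 kcal/mol of margin on 0.7 kcal/mol, eight cases of ten share the sign of the shift, while its size runs from -1.2 kcal/mol to -0.3 kcal/mol. On the present step 21.6 kcal/mol less 0.7 kcal/mol comes out at 20.9 kcal/mol, while the SMD model of acetonitrile gives 21.0 kcal/mol; the two lie 0.1 kcal/mol apart, inside the margin; without the 0.7 kcal/mol of the rule the gap is 0.6 kcal/mol.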